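Two bonds have to be made to get from one side to the other of `C[C:5]1=[CH:4][CH:1]=[CH:8]C1.FC(F)[CH:9]=[O:3]>>C[C@@:5]12C[C@@H:8]([CH:1]=[CH:4]1)[C@H:9](C(F)F)[O:3]2`: C8-C9 forms and C5-O3 forms. As drawn, no bond breaks. C9-O3 drops to a single bond, C4-C5 drops to a single bond and C8-C1 drops to a single bond, while C1-C4 rises to a double bond. C5 carries the methyl group, C9 carries the difluoromethyl group, and C5 and C8 are the two ends of the diene in its five-membered ring.

As drawn, from left to right, this step is a hetero-Diels-Alder reaction of a diene with a heterodienophile.

At the saddle point the reacting atoms form a ring of six atoms, and the arrangement is exo, with the difluoromethyl group as the reference. That saddle point and the minima on both sides were optimised at B3LYP-D3(BJ)/def2-SVP in the gas phase. Anyone planning this reaction has two open questions. How high is the barrier at that level? And how much does the number change when other levels are applied to the same structures?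

The setting, unless another is named: electronic energy, B3LYP-D3(BJ)/def2-SVP, the gas phase, with a barrier measured from the separated molecules. For the climb to the saddle point, the calculation comes to a 7.3 kcal/mol barrier above the separated molecules, in electronic energy at B3LYP-D3(BJ)/def2-SVP in the gas phase. The step as a whole comes with a reaction energy of -19.0 kcal/mol between the separate, relaxed molecules of the two sides, in electronic energy at B3LYP-D3(BJ)/def2-SVP in the gas phase.

The first level to try keeps the same method and changes the basis set. Single points there give a 6.4 kcal/mol barrier above the separated molecules, in electronic energy at B3LYP-D3(BJ)/6-31G(d)//B3LYP-D3(BJ)/def2-SVP in the gas phase. For the whole step they give a reaction energy of -19.3 kcal/mol between the separate, relaxed molecules of the two sides, in electronic energy at B3LYP-D3(BJ)/6-31G(d)//B3LYP-D3(BJ)/def2-SVP in the gas phase. From B3LYP-D3(BJ)/def2-SVP to B3LYP-D3(BJ)/6-31G(d)//B3LYP-D3(BJ)/def2-SVP the barrier, counted from the separated molecules, moves by 0.9 kcal/mol: the two values count as about the same; both barriers are in electronic energy in the gas phase.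

Next come three levels that change both the method and the basis set, taken one after another. The first of them gives a 7.5 kcal/mol barrier above the separated molecules, in electronic energy at PBE0-D3(BJ)/def2-TZVP//B3LYP-D3(BJ)/def2-SVP in the gas phase. Its figure for the whole step is a reaction energy of -21.6 kcal/mol between the separate, relaxed molecules of the two sides, in electronic energy at PBE0-D3(BJ)/def2-TZVP//B3LYP-D3(BJ)/def2-SVP in the gas phase. From B3LYP-D3(BJ)/def2-SVP to PBE0-D3(BJ)/def2-TZVP//B3LYP-D3(BJ)/def2-SVP the barrier, counted from the separated molecules, moves by 0.2 kcal/mol: the two values count as about the same; both barriers are in electronic energy in the gas phase.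

The second of the three brings a 12.1 kcal/mol barrier above the separated molecules, in electronic energy at M06-2X/def2-TZVP//B3LYP-D3(BJ)/def2-SVP in the gas phase. Across the whole step it has a reaction energy of -19.9 kcal/mol between the separate, relaxed molecules of the two sides, in electronic energy at M06-2X/def2-TZVP//B3LYP-D3(BJ)/def2-SVP in the gas phase. From B3LYP-D3(BJ)/def2-SVP to M06-2X/def2-TZVP//B3LYP-D3(BJ)/def2-SVP the barrier, counted from the separated molecules, rises by 4.8 kcal/mol; both barriers are in electronic energy in the gas phase.

The third puts the climb at a 13.7 kcal/mol barrier above the separated molecules, in electronic energy at ωB97X-D/def2-TZVP//B3LYP-D3(BJ)/def2-SVP in the gas phase. For the whole step it arrives at a reaction energy of -16.9 kcal/mol between the separate, relaxed molecules of the two sides, in electronic energy at ωB97X-D/def2-TZVP//B3LYP-D3(BJ)/def2-SVP in the gas phase. From B3LYP-D3(BJ)/def2-SVP to ωB97X-D/def2-TZVP//B3LYP-D3(BJ)/def2-SVP the barrier, counted from the separated molecules, rises by 6.4 kcal/mol; both barriers are in electronic energy in the gas phase.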